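A: In `CC(=O)O[C:7]1=[CH:6][C@H:3](C)[O:1]1>>CC(=O)O[C:7](/[CH:6]=[CH:3]/C)=[O:1]` the bond that has to break is O1-C3, and no new bond forms.

B: That leaves three bonds whose order has to change. Which way does each one go?

A: O1-C7 rises to a double bond. C6-C3 rises to a double bond. C7-C6 drops to a single bond.

B: And what do the atoms carry?

A: The four-membered ring of O1, C3, C6 and C7 holds a methyl group on C3 and an acetoxy group on C7. On the right the ring is gone, and C7 carries the acetoxy group, O1 and the chain of C6 and C3.

A: The step drawn here, read from left to right, is a four-electron ring opening of a 2H-oxete.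

B: Where do the structures come from?

A: The saddle point and the minima on both sides were optimised at B3LYP-D3(BJ)/def2-SVP. Every other level is a single point on those geometries.

B: Then the open questions are these. What does each change of level do to the barrier? How high is the barrier at each level? What is the energy of the whole step?

A: What follows is electronic energy at B3LYP-D3(BJ)/def2-SVP in the gas phase wherever nothing else is named, with each barrier counted from the reactant at its lowest located minimum.

B: Start with the shifts. What does B3LYP-D3(BJ)/6-31G(d) do?

A: In electronic energy in the gas phase, the change from B3LYP-D3(BJ)/def2-SVP to B3LYP-D3(BJ)/6-31G(d)//B3LYP-D3(BJ)/def2-SVP moves the barrier, counted from the reactant at its lowest located minimum, by 0.5 kcal/mol, which counts as about the same.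

B: And M06-2X/6-311+G(d,p)?

A: In electronic energy in the gas phase, the change from B3LYP-D3(BJ)/def2-SVP to M06-2X/6-311+G(d,p)//B3LYP-D3(BJ)/def2-SVP raises the barrier, counted from the reactant at its lowest located minimum, by 5.5 kcal/mol.

B: What of M06-2X/def2-TZVP?

A: In electronic energy in the gas phase, the change from B3LYP-D3(BJ)/def2-SVP to M06-2X/def2-TZVP//B3LYP-D3(BJ)/def2-SVP raises the barrier, counted from the reactant at its lowest located minimum, by 5.6 kcal/mol.

B: And the next one?

A: In electronic energy in the gas phase, the change from B3LYP-D3(BJ)/def2-SVP to ωB97M-V/def2-TZVP//B3LYP-D3(BJ)/def2-SVP raises the barrier, counted from the reactant at its lowest located minimum, by 2.6 kcal/mol.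

B: And the last one?

A: In electronic energy in the gas phase, the change from B3LYP-D3(BJ)/def2-SVP to ωB97X-D/def2-TZVP//B3LYP-D3(BJ)/def2-SVP raises the barrier, counted from the reactant at its lowest located minimum, by 2.8 kcal/mol.

B: What are the barriers themselves, taken in that order?

A: Keeping the structures of the saddle point and of the minima on both sides as B3LYP-D3(BJ)/def2-SVP gave them, the barrier in electronic energy above the reactant at its lowest located minimum in the gas phase is 19.2 kcal/mol at B3LYP-D3(BJ)/def2-SVP, 18.7 kcal/mol at B3LYP-D3(BJ)/6-31G(d), 24.7 kcal/mol at M06-2X/6-311+G(d,p), 24.8 kcal/mol at M06-2X/def2-TZVP, 21.8 kcal/mol at ωB97M-V/def2-TZVP and 22.0 kcal/mol at ωB97X-D/def2-TZVP.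

B: Now the reaction energies, in the same order of levels.

A: The step has a -35.5 kcal/mol reaction energy in electronic energy between the separate, relaxed molecules of the two sides at B3LYP-D3(BJ)/def2-SVP in the gas phase. Beside it stands a -35.4 kcal/mol reaction energy in electronic energy between the separate, relaxed molecules of the two sides at B3LYP-D3(BJ)/6-31G(d)//B3LYP-D3(BJ)/def2-SVP in the gas phase. Next comes a -31.8 kcal/mol reaction energy in electronic energy between the separate, relaxed molecules of the two sides at M06-2X/6-311+G(d,p)//B3LYP-D3(BJ)/def2-SVP in the gas phase. Then comes a -30.9 kcal/mol reaction energy in electronic energy between the separate, relaxed molecules of the two sides at M06-2X/def2-TZVP//B3LYP-D3(BJ)/def2-SVP in the gas phase. The calculation also has a -31.8 kcal/mol reaction energy in electronic energy between the separate, relaxed molecules of the two sides at ωB97M-V/def2-TZVP//B3LYP-D3(BJ)/def2-SVP in the gas phase. The list closes with a -32.3 kcal/mol reaction energy in electronic energy between the separate, relaxed molecules of the two sides at ωB97X-D/def2-TZVP//B3LYP-D3(BJ)/def2-SVP in the gas phase.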